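`CC(C)OC[CH2:8][C:7](=O)[CH:3]=[N+:6]=[N-:4]`

C8-C3 is the new bond to be made. C8-C7 and C3-N6 are the two bonds to be broken. The drawing of the step names all three: `CC(C)OC[CH2:8][C:7](=O)[CH:3]=[N+:6]=[N-:4]>>CC(C)OC[CH2:8][CH:3]=[C:7]=O.[N:6]#[N:4]`.

The step drawn here, read from left to right, is a Wolff rearrangement.

The reactant `CC(C)OC[CH2:8][C:7](=O)[CH:3]=[N+:6]=[N-:4]` is an open chain with a diazo ketone at one end and an isopropyl ether at the other. C7 is the carbonyl carbon. It carries its oxygen and has two carbon neighbours, C8 on one side and C3 on the other. C8 is a methylene carbon with two hydrogens. Next to it stands a second methylene, which bears the ether oxygen, and the isopropyl group is attached to that oxygen. C3 carries one hydrogen and is drawn with a double bond to N6. N6 bears the formal positive charge and has a double bond to N4, which bears the formal negative charge, so the molecule as a whole is neutral.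

C8 is the atom that changes partners: the C8-C7 bond breaks and a new bond C8-C3 forms. The C3-N6 bond breaks as well, and N6 and N4 leave as the separate molecule `N#N`, where a triple bond joins them and neither atom bears a charge. The C7-C3 bond rises to a double bond. The product `CC(C)OC[CH2:8][CH:3]=[C:7]=O` is a ketene: C7 has double bonds to its oxygen and to C3, and C3 bears C8 and its one hydrogen. The ether end of the chain is the same on both sides of the arrow.

On geometries from B3LYP-D3(BJ)/def2-SVP throughout: electronic energies in the gas phase, with barriers from the reactant at its lowest located minimum.

43.7 kcal/mol at B3LYP/def2-SVP, 43.5 kcal/mol at B3LYP-D3(BJ)/def2-SVP: this step's barrier moves by -0.2 kcal/mol between the two.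

That move has a median of 0.0 kcal/mol in its class (97 steps computed alike) and runs from -0.7 kcal/mol to +0.8 kcal/mol in eight of ten: this step lies inside that span.

The class's median move, 0.0 kcal/mol, is small: what counts on a next step of this class computed alike is the allowance: the barrier at B3LYP/def2-SVP with the median added came within 0.8 kcal/mol of the barrier at B3LYP-D3(BJ)/def2-SVP in eight of ten or more of these steps.

For this step the sum is 43.7 kcal/mol and the barrier at B3LYP-D3(BJ)/def2-SVP 43.5 kcal/mol: 0.2 kcal/mol apart, within the allowance. With the geometries unchanged, a better level, ωB97M-V/def2-TZVP, gives this step a barrier of 32.4 kcal/mol.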